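In `Br[C:6]([CH:4]=[CH2:2])=[CH2:3].C[C:1](C(=O)C(F)(F)F)=[CH2:9]>>C[C@@:1]1(C(=O)C(F)(F)F)[CH2:3][C:6](Br)=[CH:4][CH2:2][CH2:9]1`, two bonds have to be made: C2-C9 and C3-C1. No bond is broken outright, and neither molecule loses an atom. What gives way is double-bond character: C2-C4 drops to a single bond, C6-C3 drops to a single bond, and C9-C1 drops to a single bond, while C4-C6 rises to a double bond.

The bromine-bearing molecule is a chain of four carbons, C3, C6, C4 and C2, with bromine on C6. The other molecule offers C9, a methylene end, and C1, which carries a methyl group and the trifluoroacetyl group. Once C2 is joined to C9 and C3 to C1, a six-membered ring closes through C1, C3, C6, C4, C2 and C9. Bromine stays on C6, and C1 becomes a ring carbon with four carbon neighbours. The step drawn here, read from left to right, is a Diels-Alder reaction. The saddle point in the calculation is exo, with the trifluoroacetyl carbonyl group s-cis to the C9-C1 double bond and the reacting atoms in a ring of six.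

For a chemist planning this reaction, the practical questions are about its barrier. How high is it? From which starting point is it counted? What becomes of the figure when the structures stay put and the method changes?

A figure needs a convention: unless something else is named, barriers are counted from the separated molecules and given in electronic energy, in the gas phase, at ωB97M-V/def2-TZVP//B3LYP-D3(BJ)/def2-SVP. In the calculation this step has a barrier of 17.1 kcal/mol in electronic energy above the separated molecules at ωB97M-V/def2-TZVP//B3LYP-D3(BJ)/def2-SVP in the gas phase.

The two molecules also form a complex, and that minimum at the reactant end of the path is a starting point of its own. Taking that zero, the step shows a barrier of 19.6 kcal/mol in electronic energy above the complex of the two partners at ωB97M-V/def2-TZVP//B3LYP-D3(BJ)/def2-SVP in the gas phase.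

The gap between the two zeros can also be read on the method that produced the geometries. Counted from the complex of the two partners the barrier in electronic energy at B3LYP-D3(BJ)/def2-SVP in the gas phase is 4.9 kcal/mol higher than counted from the separated molecules. Keep basis-set superposition in mind: with a double-zeta basis, partners that sit close use each other's basis functions, so the complex and the saddle point both come out a few kcal/mol too low relative to the separated molecules.

Now the structures stay fixed, and the method alone changes. On the geometries optimised at B3LYP-D3(BJ)/def2-SVP, the saddle point's and those of the minima on both sides, the barrier in electronic energy above the separated molecules in the gas phase comes to 8.9 kcal/mol at B3LYP-D3(BJ)/def2-SVP, 13.6 kcal/mol at B3LYP-D3(BJ)/def2-TZVP, 12.1 kcal/mol at M06-2X/6-31G(d), 7.4 kcal/mol at PBE0-D3(BJ)/def2-SVP and 17.1 kcal/mol at ωB97M-V/def2-TZVP.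

Each of these can be set against the method behind the geometries. For the larger basis, going from B3LYP-D3(BJ)/def2-SVP to B3LYP-D3(BJ)/def2-TZVP//B3LYP-D3(BJ)/def2-SVP, in electronic energy in the gas phase, raises the barrier, counted from the separated molecules, by 4.7 kcal/mol. Next, going from B3LYP-D3(BJ)/def2-SVP to M06-2X/6-31G(d)//B3LYP-D3(BJ)/def2-SVP, in electronic energy in the gas phase, raises the barrier, counted from the separated molecules, by 3.2 kcal/mol. Then, going from B3LYP-D3(BJ)/def2-SVP to PBE0-D3(BJ)/def2-SVP//B3LYP-D3(BJ)/def2-SVP, in electronic energy in the gas phase, lowers the barrier, counted from the separated molecules, by 1.5 kcal/mol.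

Where does the step lead? The calculation has a reaction energy of -33.5 kcal/mol in electronic energy between the minima at the two ends of the path at B3LYP-D3(BJ)/def2-SVP in the gas phase. The same path carries a reaction energy of -36.9 kcal/mol in electronic energy between the minima at the two ends of the path at ωB97M-V/def2-TZVP//B3LYP-D3(BJ)/def2-SVP in the gas phase.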